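Look at the bonds that have to change in `C[C:1](=O)[O:5][N-:9][C:3](=[O:4])[CH2:8]CC1CCCC1>>C[C:1](=O)[O-:5].C1CCC(C[CH2:8][N:9]=[C:3]=[O:4])C1`: C8-N9 forms, while C8-C3 and N9-O5 break. So the methylene carbon C8 leaves C3 and ends up on N9. The five-membered carbon ring at the far end of that chain is drawn alike on both sides. Meanwhile O5 departs with C1, and the negative charge drawn on N9 ends up on O5. C3-N9 rises to a double bond, which gives the chain of N9, C3 and O4 on the right. The step drawn here, read from left to right, is a Lossen rearrangement of an O-acyl hydroxamate anion to an isocyanate and a carboxylate ion.

Now, you will want one number for this step, and here you must be careful. A barrier is a difference between two energies, so it has two ends. How high is the saddle point? From where do you count it? What becomes of the number when you swap the level of theory, or the surroundings? Let us take these one at a time.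

The setting, unless another is named: electronic energy, ωB97M-V/def2-TZVP//B3LYP-D3(BJ)/ma-def2-SVP (with p functions on hydrogen), a conductor-like polarizable continuum model of water, with a barrier measured from the reactant at its lowest located minimum; the geometries were optimised in that medium too. For our saddle point, the calculation gives a 29.4 kcal/mol barrier in electronic energy above the reactant at its lowest located minimum at ωB97M-V/def2-TZVP//B3LYP-D3(BJ)/ma-def2-SVP (with p functions on hydrogen) in a conductor-like polarizable continuum model of water.

Where is the zero? One molecule enters on the left, so two partners play no part in the count. The minimum at the reactant end of the path is a starting point of its own, and from there you get a 29.4 kcal/mol barrier in electronic energy above the minimum at the reactant end of the path at ωB97M-V/def2-TZVP//B3LYP-D3(BJ)/ma-def2-SVP (with p functions on hydrogen) in a conductor-like polarizable continuum model of water.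

What happens when you swap the level of theory? With the saddle point and the minima on both sides kept as optimised at B3LYP-D3(BJ)/ma-def2-SVP (with p functions on hydrogen), the barrier in electronic energy above the reactant at its lowest located minimum in a conductor-like polarizable continuum model of water comes to 26.3 kcal/mol at B3LYP-D3(BJ)/ma-def2-SVP (with p functions on hydrogen), 23.4 kcal/mol at B3LYP-D3(BJ)/def2-TZVP, 30.3 kcal/mol at M06-2X/def2-TZVP, 28.1 kcal/mol at PBE0-D3(BJ)/def2-TZVP and 29.4 kcal/mol at ωB97M-V/def2-TZVP.

And the surroundings? Take three continuum models in turn. Going from the gas phase to a conductor-like polarizable continuum model of dichloromethane at B3LYP-D3(BJ)/ma-def2-SVP (with p functions on hydrogen), both on the geometries optimised in a conductor-like polarizable continuum model of water, in electronic energy, lowers the barrier, counted from the reactant at its lowest located minimum, by 2.6 kcal/mol. Next, going from the gas phase to a conductor-like polarizable continuum model of acetonitrile at B3LYP-D3(BJ)/ma-def2-SVP (with p functions on hydrogen), both on the geometries optimised in a conductor-like polarizable continuum model of water, in electronic energy, lowers the barrier, counted from the reactant at its lowest located minimum, by 3.0 kcal/mol. Then, going from the gas phase to a conductor-like polarizable continuum model of water at B3LYP-D3(BJ)/ma-def2-SVP (with p functions on hydrogen), both on the geometries optimised in a conductor-like polarizable continuum model of water, in electronic energy, lowers the barrier, counted from the reactant at its lowest located minimum, by 3.1 kcal/mol.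

Where does the step lead? The step has a -29.4 kcal/mol reaction energy in electronic energy between the minima at the two ends of the path at ωB97M-V/def2-TZVP//B3LYP-D3(BJ)/ma-def2-SVP (with p functions on hydrogen) in a conductor-like polarizable continuum model of water. It also has a -34.5 kcal/mol reaction energy in electronic energy between the minima at the two ends of the path at B3LYP-D3(BJ)/ma-def2-SVP (with p functions on hydrogen) in a conductor-like polarizable continuum model of water.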